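From `COC(C)(C)[C:3]#[CH:8].C[BH:4]C>>COC(C)(C)[C:3](=[CH2:8])[B:4](C)C` the forecaster reasoned that a weak boron-hydrogen bond and one component of the triple bond would be traded for a strong carbon-boron bond and a carbon-hydrogen bond.

The step drawn here, read from left to right, is a hydroboration of an alkyne by a free monomeric borane, boron and hydrogen adding to one side over four centres. Partner A is `[CH:8]#[C:3]C(C)(C)OC`, which bears C3 and C8, and partner B is `C[BH:4]C`, which bears H4 and B4.

Reading the drawing atom by atom, boron ends up on C3, the alkyne carbon joined to the quaternary carbon that bears a methoxy group and two methyl groups. H4 leaves boron and ends up on C8, the terminal carbon, which carries one hydrogen in the alkyne and two in the product. C3-B4 forms, C8-H4 forms and B4-H4 breaks, while the triple bond between C3 and C8 becomes a double bond. The two methyl groups on boron stay where they are, and the methoxy group stays where it is too.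

The forecaster concluded that this exchange should give off a great deal of energy. The forecaster judged the borane a strong Lewis acid. From these two points it inferred that the transition state should come early and that the barrier in electronic energy should be low. The forecaster expected the carbon-boron distance at the transition state to stay considerably longer than its final value, and the forming carbon-hydrogen distance should be long as well.

Now the calculation, beginning with the geometry. How long is the forming carbon-boron bond when the system stands at the saddle point? The optimised structure has C3-B4 measuring 1.96 Å at the transition state, against C3-B4 measuring 1.57 Å at the product end of the path. The blind forecast of 2.10 Å for C3-B4 at the transition state came out 0.14 Å too long, which counts as a hit.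

The hydrogen has its own distance to cover on the way to the terminal carbon. In the calculation the saddle point shows C8-H4 measuring 2.01 Å, against C8-H4 measuring 1.09 Å at the product end of the path. The blind forecast of 1.62 Å for C8-H4 at the transition state came out 0.39 Å too short.

The bond that has to break is the third distance to look at, and the computed path has B4-H4 measuring 1.22 Å at the reactant end of the path and B4-H4 measuring 1.23 Å at the transition state.

Then come the energies. What follows is electronic energy at ωB97M-V/def2-TZVP on geometries from B3LYP-D3(BJ)/def2-SVP in the gas phase wherever nothing else is named, with each barrier counted from the separated molecules. For the step as a whole the calculation gives a -48.6 kcal/mol reaction energy in electronic energy between the separate, relaxed molecules of the two sides at ωB97M-V/def2-TZVP//B3LYP-D3(BJ)/def2-SVP in the gas phase. Next comes the climb to the saddle point. Keeping the structures of the saddle point and of the minima on both sides as B3LYP-D3(BJ)/def2-SVP gave them, the barrier in electronic energy above the separated molecules in the gas phase is 8.8 kcal/mol at B3LYP/6-31G(d), 4.8 kcal/mol at B3LYP-D3(BJ)/def2-TZVP, 2.5 kcal/mol at ωB97X-D/6-311+G(d,p) and 2.3 kcal/mol at ωB97M-V/def2-TZVP. The blind forecast of 9.0 kcal/mol for the barrier in electronic energy above the separated molecules at ωB97M-V/def2-TZVP//B3LYP-D3(BJ)/def2-SVP in the gas phase came out 6.7 kcal/mol too high.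

What goes into that climb? The electronic distortion energy of partner B at B3LYP-D3(BJ)/def2-SVP in the gas phase, 15.4 kcal/mol, is larger than that of partner A, 5.5 kcal/mol. The contact between the two is worth an electronic interaction energy of -19.6 kcal/mol between the two distorted partners at the transition state at B3LYP-D3(BJ)/def2-SVP in the gas phase.

Which way does charge go between the two molecules? The frontier orbitals are the place to start. Partner A has the HOMO of partner A at -7.2 eV at B3LYP-D3(BJ)/def2-SVP, and partner B has the LUMO of partner B at -0.7 eV at B3LYP-D3(BJ)/def2-SVP. On the pairing of these orbitals, the gap from the HOMO of partner A to the LUMO of partner B at B3LYP-D3(BJ)/def2-SVP, 6.4 eV, is smaller than the gap from the HOMO of partner B to the LUMO of partner A at B3LYP-D3(BJ)/def2-SVP, 9.2 eV.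

To follow the charge itself and the bonds, two terms need fixing. By bond order is meant the Wiberg bond order in the IAO basis, by charge the IAO charge, at B3LYP-D3(BJ)/def2-SVP. Partner A has given up 0.25 e of charge at the transition state, and partner B has taken up 0.25 e of charge at the transition state. On boron itself the computed structures carry a charge of 0.21 e on B4 at the reactant end of the path and a charge of 0.04 e on B4 at the transition state.

That leaves the question of how far the bonds have come by the top of the climb. Along the path the bonds change in one stage. The three bonds named in the drawing stand as C3-B4 with a bond order of 0.40 at the transition state, C8-H4 with a bond order of 0.06 and B4-H4 with a bond order of 0.84. The link between the two alkyne carbons appears as C3-C8 with a bond order of 2.43. Set against the two ends of the path, C3-B4 stands at 38% of its change in bond order; C8-H4 stands at 6% of its change in bond order; B4-H4 stands at 13% of its change in bond order. On average the three forming and breaking bonds stand at 19% of their change in bond order. The blind forecast that the transition state would be early holds: this is an early transition state.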